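How far along its path does the saddle point of this step lie, and where does that place the step among the others of its class?

At the reactant end of the path, before any bond has started to change, the two reactants stand as drawn on the left of the reaction: `[BH3-:3][NH3+:6].c1coc([C:8](C2CC2)=[O:7])n1>>[BH2:3][NH2:6].c1coc([C@H:8](C2CC2)[OH:7])n1`. The step drawn here, read from left to right, is a transfer of two hydrogens from an amine borane to a carbonyl group.

The amine borane `[BH3-:3][NH3+:6]` consists of a boron atom, B3, and a nitrogen atom, N6, joined by a single bond, with three hydrogens on each. B3 carries the formal negative charge and N6 the formal positive charge. Of the three hydrogens on B3, H3 is the one that moves in this step; of the three on N6, it is H6.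

The ketone `c1coc([C:8](C2CC2)=[O:7])n1` has its carbonyl group at C8, with O7 doubly bonded to that carbon. C8 carries two groups besides O7. One is a cyclopropyl group, a saturated three-membered carbon ring joined to C8 through one of its carbons. The other is an oxazole ring, five-membered, with one oxygen and one nitrogen, joined to C8 through the ring carbon that stands between those two atoms. The ketone has no hydrogen on C8 and none on O7.

Reading across the arrow, two bonds form and two break. H3 leaves B3, so B3-H3 breaks, and H3 arrives at C8, where H3-C8 forms. H6 leaves N6, so H6-N6 breaks, and H6 arrives at O7, where H6-O7 forms. C8-O7 drops to a single bond.

The products are `[BH2:3][NH2:6]`, with B3 and N6 still joined and two hydrogens on each, and the alcohol `[OH:7][C@H:8](c1ncco1)C1CC1`. In the alcohol, C8 bears the former H3, the hydroxyl group of O7 and the former H6, the cyclopropyl group and the oxazole ring, and it is drawn as a stereocentre of one defined configuration.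

A bond's progress is the share made of its change in Wiberg bond order from end to end of the path; the energies, electronic, in the gas phase, at B3LYP-D3(BJ)/def2-SVP, count from the complex of the two partners. This step's barrier is 16.5 kcal/mol and its reaction energy -8.6 kcal/mol. The saddle point in numbers: H6-O7 1.30 Å (bond order 0.34), H3-C8 1.40 Å (bond order 0.41), H6-N6 1.19 Å (bond order 0.55) and B3-H3 1.37 Å (bond order 0.50). The 235 steps of its class, computed alike, have a median of 38% for how far the four forming and breaking bonds have come at the saddle point, and eight of ten lie between 34% and 40%; here it is 41% on the mean: this step lies at the upper edge of that span, within a point of its end. These steps split at their median reaction energy, -17.5 kcal/mol: the more downhill half has its saddle points at a median of 36%, the other half at 39%: in this class the bonds have come less far at the saddle points of the more downhill steps; this step is of the less downhill half. Three classes, computed alike and ordered by their median reaction energies, each with that median and, behind it, the median of how far the bonds have come at its saddle points: 238 steps of the kind a hydride shift from boron to carbon in the Lewis adduct of a borane and a carbonyl compound: -37.7 kcal/mol, 9%; this step's own class, 235 steps: -17.5 kcal/mol, 38%; 220 steps of the kind an ester pyrolysis (syn elimination of an acid from a carboxylic or carbonic ester): +8.8 kcal/mol, 53%. In this step's class the bonds have come within 4 points of the class's median in eight of ten or more of the steps: so much to allow for on a next step of the class; less far the more downhill that next step is.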